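The question is how high the barrier of `C[CH:4]=[CH2:3].C=N[CH2:8][CH:5]=[C:7]=C>>C=N/[CH:8]=[CH:5]\[C:7](=C)[CH:4](C)[CH3:3]` lies and what its saddle point looks like. The forecaster could see the structures, the bonds that change, the level and the medium, and it could see no number of the calculation.

Partner A is `C=[C:7]=[CH:5][CH2:8]N=C`, which bears C5, C7, C8 and H8, and partner B is `[CH2:3]=[CH:4]C`, which bears C3 and C4. On the drawing, C8 carries H8 and the nitrogen of the carbon-nitrogen double bond and is joined to C5. C5 and C7 belong to the allene unit, and C7 also bears a terminal methylene group. In partner B, C3 is the terminal carbon and C4 carries the methyl group. Two bonds form, C3-H8 and C4-C7, and one breaks, C8-H8. The reacting atoms make a ring of six atoms: C3, C4, C7, C5, C8 and H8. In the same step C8-C5 rises to a double bond, C7-C5 drops to a single bond and C4-C3 drops to a single bond.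

The forecaster reasoned that this was a thermal ene reaction with partner A as the ene component and partner B as the enophile. It reasoned that partner B should be a poor enophile because it carried no electron-withdrawing group to lower its empty orbital. Partner A was expected to be only weakly activated. The forecaster thought that the loss of the cumulated double bonds and the new conjugation should help, but that the poor enophile should still weigh more. From this the forecaster inferred a figure for the barrier. It reasoned that a central allene carbon should bond slightly earlier than an ordinary alkene carbon, and that C4-C7 should therefore stay a little longer than typical. The forecaster expected C8-H8 to be stretched, with H8 still closer to C8 than to C3. The forecaster concluded that the transition state should be balanced between the two extremes, neither clearly early nor late.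

Now the calculation. For its energies, barriers are counted from the separated molecules; unless something else is named they are given in electronic energy, in the gas phase, at M06-2X/def2-TZVP//B3LYP-D3(BJ)/def2-SVP. The height of the step comes next: with the saddle point and the minima on both sides kept as optimised at B3LYP-D3(BJ)/def2-SVP, the barrier in electronic energy above the separated molecules in the gas phase comes to 25.3 kcal/mol at B3LYP-D3(BJ)/def2-SVP, 34.4 kcal/mol at ωB97M-V/def2-TZVP and 33.1 kcal/mol at M06-2X/def2-TZVP. The blind forecast of 32.0 kcal/mol for the barrier in electronic energy above the separated molecules at M06-2X/def2-TZVP//B3LYP-D3(BJ)/def2-SVP in the gas phase lies 1.1 kcal/mol under the calculated value and counts as a hit.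

The cost of the step divides between the partners: the 33.4 kcal/mol of electronic energy to distort partner A, the 12.8 kcal/mol of electronic energy to distort partner B and the electronic interaction energy of -20.9 kcal/mol between them add up to the barrier of 25.3 kcal/mol in electronic energy above the separated molecules at B3LYP-D3(BJ)/def2-SVP in the gas phase. Between the frontier orbitals, the gap from the HOMO of partner A to the LUMO of partner B at B3LYP-D3(BJ)/def2-SVP, 7.3 eV, is larger than the gap from the HOMO of partner B to the LUMO of partner A at B3LYP-D3(BJ)/def2-SVP, 6.6 eV.

The saddle point itself has a single imaginary frequency of 1246i cm-1. Along that motion, C3-H8 makes up 54% of the stretching of the three forming and breaking bonds in the imaginary mode, while C8-H8 makes up 45% of the stretching of the three forming and breaking bonds in the imaginary mode and C4-C7 makes up 1% of the stretching of the three forming and breaking bonds in the imaginary mode.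

The carbon-carbon bond that forms ends with a C4-C7 distance of 1.52 Å at the product end of the path. The structure at the top of the climb has a C4-C7 distance of 2.26 Å at the transition state. The forecast of 2.20 Å for C4-C7 is 0.06 Å shorter than the calculated value and counts as a hit.

The breaking bond starts with a C8-H8 distance of 1.11 Å at the reactant end of the path and comes to a C8-H8 distance of 1.33 Å at the transition state. For this stretched bond, the forecast of 1.35 Å for C8-H8 is 0.02 Å longer than the calculated value and counts as a hit. The carbon receiving H8 has a C3-H8 distance of 1.43 Å, against a C3-H8 distance of 1.10 Å at the product end of the path.

For how far each bond has come, by bond order is meant the Wiberg bond order in the IAO basis, by charge the IAO charge, at B3LYP-D3(BJ)/def2-SVP. The three bonds that form or break carry a C3-H8 bond order of 0.41 at the transition state, a C4-C7 bond order of 0.34 and a C8-H8 bond order of 0.49. The three carbon-carbon bonds that change order carry a C8-C5 bond order of 1.24, a C7-C5 bond order of 1.56 and a C4-C3 bond order of 1.46. In terms of progress, C3-H8 stands at 43% of its change in bond order, C4-C7 stands at 35% of its change in bond order and C8-H8 stands at 47% of its change in bond order. C8-H8 and C3-H8 are about equally far along at the transition state, and along the path the bonds change in one stage. On average the three forming and breaking bonds stand at 41% of their change in bond order at the transition state. The blind forecast that the transition state would be central holds: the transition state is central.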